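The forecaster could see the drawn structures, but it could see no number of the calculation. What it had before it was this reaction: `CCOC(=O)[C@@:9]1(C)[CH:3]=[CH:4][CH2:5][S:8]1(=O)=O>>CCOC(=O)/[C:9](C)=[CH:3]\[CH:4]=[CH2:5].O=[S:8]=O`. As drawn, from left to right, this step is a cheletropic loss of sulfur dioxide from a 3-sulfolene to a diene.

The ring of the reactant has five atoms: S8, C9, C3, C4 and C5. S8 carries two oxygens and stands between C9 and C5. C9 bears a methyl group and an ethyl ester group, and C5 is a plain methylene. As drawn, C9-S8 and C5-S8 break, C3-C4 drops to a single bond, and C9-C3 and C4-C5 rise to double bonds. What has to be known? We need the length of each carbon-sulfur bond at the saddle point, the place of that point along the path, and its height.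

From the structures, the forecaster reasoned that the bond from S8 to the quaternary C9 should be weaker and readier to stretch than the bond from S8 to the methylene C5. It expected C9-S8 to be clearly longer than C5-S8 at the transition state, with both stretched beyond their starting values. The forecaster assumed that the two sides would lie close in electronic energy, and it concluded that the transition state should be central. The forecaster reasoned that conjugation of the ester group with the developing C9-C3 double bond should ease the transition state somewhat. It expected a barrier slightly under that of the bare ring.

Does anything stand between the reactant and the products? The path has a single stage.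

Take the lengths next. Any stretch needs a baseline, and the calculation supplies a C9-S8 distance of 1.90 Å at the reactant end of the path and a C5-S8 distance of 1.84 Å. The saddle point has a C9-S8 distance of 2.49 Å at the transition state, and the forecast of 2.50 Å for C9-S8 was 0.01 Å too long, which counts as a hit. For the other bond, the optimised structure has a C5-S8 distance of 2.26 Å; the forecast of 2.30 Å for C5-S8 was 0.04 Å too long, which counts as a hit. Set side by side, C5-S8 at the transition state, 2.26 Å, is shorter than C9-S8, 2.49 Å.

How much of each bond remains at that stretch? Bond orders are Wiberg bond orders in the IAO basis and charges are IAO charges, at B3LYP-D3(BJ)/def2-SVP. The saddle point has a C9-S8 bond order of 0.23 at the transition state and a C5-S8 bond order of 0.38. Within the carbon chain, the same structure has a C9-C3 bond order of 1.34, a C4-C5 bond order of 1.35 and a C3-C4 bond order of 1.52. Sulfur can be traced as well, through a charge of 1.88 e on S8 at the reactant end of the path and a charge of 1.50 e on S8 at the transition state. C9-S8 has covered 67% of the way to its product bond order, and C5-S8 has covered 50% of the way to its product bond order. On average the two breaking bonds stand at 59% of their change in bond order.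

Where along the path does that place the saddle point? The blind forecast that the transition state would be central holds: this is a central transition state.

The height remains to be settled. What follows is electronic energy at ωB97M-V/def2-TZVP on geometries from B3LYP-D3(BJ)/def2-SVP in the gas phase wherever nothing else is named, with each barrier counted from the reactant at its lowest located minimum. With the saddle point and the minima on both sides kept as optimised at B3LYP-D3(BJ)/def2-SVP, the barrier in electronic energy above the reactant at its lowest located minimum in the gas phase comes to 19.0 kcal/mol at B3LYP-D3(BJ)/def2-SVP, 21.0 kcal/mol at B3LYP-D3(BJ)/6-31G(d), 28.5 kcal/mol at ωB97X-D/6-311+G(d,p), 28.7 kcal/mol at ωB97X-D/def2-SVP and 33.5 kcal/mol at ωB97M-V/def2-TZVP. The blind forecast of 32.0 kcal/mol for the barrier in electronic energy above the reactant at its lowest located minimum at ωB97M-V/def2-TZVP//B3LYP-D3(BJ)/def2-SVP in the gas phase was 1.5 kcal/mol too low, which counts as a hit.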